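In the reaction as drawn, `O=C/[CH:2]=[CH:9]/C(F)(F)F.FC(F)(F)[C:10](=[O:7])[O:8][OH:3]>>O=C[C@@H:2]1[C@@H:9](C(F)(F)F)[O:3]1.FC(F)(F)[C:10]([OH:7])=[O:8]`, each carbon of the alkene double bond bears one hydrogen and one substituent: C2 carries a formyl group and C9 carries a trifluoromethyl group. The step drawn here, read from left to right, is an epoxidation of an alkene by a peracid (the Prilezhaev reaction). The alkene `O=C/[CH:2]=[CH:9]/C(F)(F)F` is a chain of four carbons: the aldehyde carbon, C2, C9 and the carbon bearing three fluorines. The peracid `FC(F)(F)[C:10](=[O:7])[O:8][OH:3]` has a second trifluoromethyl group, on its carbonyl carbon C10. C10 holds O7 by a double bond and O8 by a single bond. O8 is linked to O3, and O3 stands at the end of the chain, with H3 as its other neighbour. Between C10 and O3 stands O8.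

O3 is the oxygen that passes to the alkene. C2-O3 forms and C9-O3 forms, and the C2-C9 double bond drops to a single bond. O3 gives up both of its bonds in the peracid: O3-O8 breaks and O3-H3 breaks. H3 stays with the peracid fragment, where H3-O7 forms at the carbonyl oxygen. In that fragment C10-O7 drops to a single bond and O8-C10 rises to a double bond. The formyl group, the trifluoromethyl group at C9 and the trifluoromethyl group at C10 take part in none of these bond changes. The product `O=C[C@H:2]1[O:3][C@@H:9]1C(F)(F)F` holds a new three-membered epoxide ring of C2, C9 and O3, with the formyl group on C2 and the trifluoromethyl group on C9. Its partner `[O:8]=[C:10]([OH:7])C(F)(F)F` is trifluoroacetic acid, with O7 as its hydroxyl oxygen and O8 as its carbonyl oxygen.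

Both barriers are electronic energies in the gas phase, counted from the separated molecules, on geometries from B3LYP-D3(BJ)/def2-SVP. The barrier of this step: 14.1 kcal/mol at B3LYP-D3(BJ)/def2-SVP; 17.2 kcal/mol at B3LYP-D3(BJ)/def2-TZVP; the move, +3.1 kcal/mol. For that change the class's median is +1.9 kcal/mol over 176 steps computed alike; eight of ten lie between +0.8 kcal/mol and +3.0 kcal/mol; this step lies over the upper end of that span. In eight of ten or more of these steps the class's median, added to the barrier at B3LYP-D3(BJ)/def2-SVP, gave the barrier at B3LYP-D3(BJ)/def2-TZVP to within 1.1 kcal/mol: on a next step of the class computed alike allow for that much. On this step itself 14.1 kcal/mol with the median added gives 16.0 kcal/mol, 1.2 kcal/mol from the 17.2 kcal/mol at B3LYP-D3(BJ)/def2-TZVP: outside that allowance; without the median added the miss is 3.1 kcal/mol; this step is one of the 176 steps counted.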